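Which bonds change in the reaction `C[C@@:8]1(C(F)(F)F)[CH2:7][O:5][C:1]1=O>>C[C:8](C(F)(F)F)=[C:1]=O.[CH2:7]=[O:5]`, and what barrier does it carry? C8 carries a methyl group and a trifluoromethyl group and is bonded to the carbonyl carbon C1; C7 is a methylene group between C8 and the ring oxygen O5. The step drawn here, read from left to right, is a [2+2] cycloreversion of a beta-lactone to a ketene and a carbonyl compound.

The reactant `C[C@@:8]1(C(F)(F)F)[CH2:7][O:5][C:1]1=O` is built on a four-membered ring of C1, O5, C7 and C8. C1 bears the carbonyl oxygen outside the ring and no hydrogen, and its single bond to O5 makes the ring a cyclic ester. O5 links C1 to C7. The four neighbours of C8 are the methyl carbon, the trifluoromethyl carbon, C7 and C1; they are all different, so C8 is a stereocentre, and the drawing gives its configuration. C7 bears two hydrogens and has C8 and O5 as its other neighbours.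

Two bonds break: C8-C7 and O5-C1. These two bonds share no atom, so the ring comes apart into two fragments, one holding C8 and C1, the other holding C7 and O5. C8-C1 rises to a double bond, and C7-O5 rises to a double bond. No hydrogen changes its carbon, and the carbonyl oxygen stays on C1. The fragment with C8 and C1 is the ketene `C[C:8](=[C:1]=O)C(F)(F)F`: C8 now has three neighbours and is no stereocentre, and C1 bears two double bonds, one to C8 and one to its oxygen. The other fragment is formaldehyde, `C=O`.

B3LYP-D3(BJ)/def2-SVP, gas phase, for energies, geometries and harmonic frequencies alike; in this class one molecule passes through the saddle point, and both barriers count from the reactant at its lowest located minimum. Vibrations keep half a quantum each even at absolute zero: the zero-point energy; its change on the way to the saddle point goes into the barrier. In electronic energy 61.5 kcal/mol, with zero-point energy 58.2 kcal/mol: this reaction's correction comes to -3.3 kcal/mol. Four in five of 166 counted reactions of the class show a correction from -3.5 kcal/mol to -2.6 kcal/mol, median -3.0 kcal/mol. Taking 3.0 kcal/mol off the electronic barrier of each of these reactions gave the one with zero-point energy to within 0.5 kcal/mol in at least four cases in five: the margin to keep. Here: 61.5 kcal/mol less 3.0 kcal/mol leaves 58.5 kcal/mol, against 58.2 kcal/mol computed: 0.3 kcal/mol apart, inside the margin.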